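In `C[C@H](Cl)[CH:7]=[O+:8][BH3-:5]`, C7 carries one hydrogen and a saturated carbon neighbour, and that neighbour bears a chlorine, a methyl group and a hydrogen. The chlorine-bearing carbon is drawn as a stereocentre, the only one in the molecule. O8 stands between C7 and B5, double-bonded to C7 and single-bonded to B5, and it carries a formal positive charge. B5 carries H5, two further hydrogens and a formal negative charge, and it has no carbon group on it. The molecule is the adduct of borane with an aldehyde, joined through the oxygen of the formyl group. In the step as drawn, H5 moves from boron to the formyl carbon: the B5-H5 bond breaks and the H5-C7 bond forms, while C7-O8 drops to a single bond. The product is `C[C@H](Cl)[CH2:7][O:8][BH2:5]`, an uncharged alkoxyborane in which C7 is a methylene carbon bearing the former H5 and B5 has two hydrogens left.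

A card (the numbers of one class's reactions, counted together) of this reaction's class rests on 37 reactions that we have computed ourselves; each is, as drawn, a hydride shift from boron to carbon in the Lewis adduct of a borane and a carbonyl compound; all of them start from the adduct of an aldehyde whose formyl group stands on a saturated carbon, and borane or dimethylborane, and have their barrier counted from that adduct, not from the free reactants. Electronic energies throughout, at ωB97M-V/def2-TZVP//B3LYP-D3(BJ)/def2-SVP in the gas phase; barriers are measured from the minimum at the reactant end of the path. With 13.3 kcal/mol as their median, eight of ten of the card's barriers fall between 11.0 kcal/mol and 14.1 kcal/mol. With each member left out in turn, the median of the others misses its barrier by 0.9 kcal/mol on the mean and comes within two kcal/mol for 86% of them. Made without this reaction, the estimate is 13.3 kcal/mol. 13.2 kcal/mol is the barrier from this reaction's own calculation. This barrier lies inside the span in which eight of ten of the card's barriers lie. By 0.1 kcal/mol the estimate is too high: a miss smaller than the card's mean error, 0.9 kcal/mol. At the saddle point, the card has H5-C7 between 1.94 Å and 2.12 Å in eight of ten reactions and estimates 2.08 Å; calculated: 2.07 Å; the card has B5-H5 between 1.24 Å and 1.26 Å in eight of ten reactions and estimates 1.24 Å; calculated: 1.24 Å.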